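In `C1CC1[N+:3](=[CH2:4])[O-:1].C[C:6]#[C:9]c1ccco1>>C[C:6]1=[C:9](c2ccco2)[O:1][N:3](C2CC2)[CH2:4]1`, N3 bears a cyclopropyl group and the formal positive charge, O1 beside it bears the formal negative charge, and C4 is an unsubstituted methylene end. On the alkyne, C6 carries a methyl group and C9 a furyl ring. Two bonds form, C4-C6 and O1-C9, and C4-N3 drops to a single bond. The product ring holds O1, N3, C4, C6 and C9. As drawn, from left to right, this step is a 1,3-dipolar cycloaddition of a nitrone to an alkyne.

The forecaster reasoned that an internal alkyne with only weak donor and aryl substituents would be sluggish. It thought a triple bond would be a poorer partner than an electron-deficient alkene. The forecaster expected a barrier somewhat above the range of activated partners. For the overall energy change, the forecaster reasoned that turning the triple bond and the nitrone double bond into two new sigma bonds and a ring double bond would be strongly exothermic. It thought the furyl ring would stay conjugated with the new double bond, and that no lost conjugation would offset the gain.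

How high, then, is the saddle point? Throughout, energies are given in electronic energy at ωB97M-V/def2-TZVP//B3LYP-D3(BJ)/def2-SVP in the gas phase and a barrier is counted from the separated molecules, unless something else is named. The calculation finds a barrier of 15.8 kcal/mol at ωB97M-V/def2-TZVP//B3LYP-D3(BJ)/def2-SVP in the gas phase, in electronic energy, above the separated molecules. The blind forecast of 21.0 kcal/mol for the barrier in electronic energy above the separated molecules at ωB97M-V/def2-TZVP//B3LYP-D3(BJ)/def2-SVP in the gas phase was 5.2 kcal/mol too high.

The same saddle point carries other numbers in other kinds of energy. Zero-point energy leads to a barrier of 16.8 kcal/mol at ωB97M-V/def2-TZVP//B3LYP-D3(BJ)/def2-SVP in the gas phase, in electronic energy with zero-point energy, above the separated molecules. Enthalpy yields a barrier of 16.4 kcal/mol at ωB97M-V/def2-TZVP//B3LYP-D3(BJ)/def2-SVP in the gas phase, in enthalpy, above the separated molecules. Harmonic free energy brings a barrier of 29.8 kcal/mol at ωB97M-V/def2-TZVP//B3LYP-D3(BJ)/def2-SVP in the gas phase, in free energy (harmonic, 1 atm), above the separated molecules.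

The treatment of low modes after Grimme gives each vibration an entropy between that of a harmonic oscillator and that of a free rotor, the softer the vibration, the closer to the rotor, while zero-point energy and enthalpy stay harmonic. That treatment gives a barrier of 30.4 kcal/mol at ωB97M-V/def2-TZVP//B3LYP-D3(BJ)/def2-SVP in the gas phase, in free energy (low modes after Grimme, 1 atm), above the separated molecules. The other standard state gives a barrier of 27.9 kcal/mol at ωB97M-V/def2-TZVP//B3LYP-D3(BJ)/def2-SVP in the gas phase, in free energy (harmonic, 1 M), above the separated molecules. With both changes in place, the value is a barrier of 28.5 kcal/mol at ωB97M-V/def2-TZVP//B3LYP-D3(BJ)/def2-SVP in the gas phase, in free energy (low modes after Grimme, 1 M), above the separated molecules.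

The geometries now stay fixed and only the level changes. Level after level on the same structures (the saddle point and the minima on both sides, from B3LYP-D3(BJ)/def2-SVP), the barrier in electronic energy above the separated molecules in the gas phase reads 9.4 kcal/mol at B3LYP-D3(BJ)/def2-SVP, 8.5 kcal/mol at PBE0-D3(BJ)/def2-SVP, 12.6 kcal/mol at ωB97X-D/def2-SVP and 15.8 kcal/mol at ωB97M-V/def2-TZVP. Two shifts stand against the geometry's own level. From B3LYP-D3(BJ)/def2-SVP to PBE0-D3(BJ)/def2-SVP//B3LYP-D3(BJ)/def2-SVP the barrier, counted from the separated molecules, moves by 0.9 kcal/mol: the two values count as about the same; both barriers are in electronic energy in the gas phase. From B3LYP-D3(BJ)/def2-SVP to ωB97X-D/def2-SVP//B3LYP-D3(BJ)/def2-SVP the barrier, counted from the separated molecules, rises by 3.2 kcal/mol; both barriers are in electronic energy in the gas phase.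

What remains is where the step leads. The path closes with a -37.3 kcal/mol reaction energy at B3LYP-D3(BJ)/def2-SVP in the gas phase, in electronic energy, between the minima at the two ends of the path. The same path carries a -41.4 kcal/mol reaction energy at ωB97M-V/def2-TZVP//B3LYP-D3(BJ)/def2-SVP in the gas phase, in electronic energy, between the minima at the two ends of the path. The two sides yield a -50.1 kcal/mol reaction energy at ωB97M-V/def2-TZVP//B3LYP-D3(BJ)/def2-SVP in the gas phase, in electronic energy, between the separate, relaxed molecules of the two sides. The blind forecast of -40.0 kcal/mol for the reaction energy in electronic energy between the separate, relaxed molecules of the two sides at ωB97M-V/def2-TZVP//B3LYP-D3(BJ)/def2-SVP in the gas phase was 10.1 kcal/mol too high.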